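Read the groups off the drawing before anything else: `O=c1o[cH:1][cH:2][cH:8][cH:6]1.COC(=O)[C:4](CO)=[CH2:9]>>COC(=O)[C@:4]1(CO)[C@H:6]2C(=O)O[C@H:1]([CH:2]=[CH:8]2)[CH2:9]1`. As drawn, from left to right, this step is a Diels-Alder reaction of a 2-pyrone with an alkene. On the ring, you can see that C1 is bonded to the ring oxygen and that C6 is bonded to the ring carbonyl carbon. On the alkene, C4 carries the ester group and the hydroxymethyl group, and C9 is a methylene end. Two bonds form, C1-C9 and C6-C4, and no bond breaks. You can also see from the drawing that C8-C2 rises to a double bond. C6-C8, C2-C1 and C4-C9 each drop to a single bond.

One note on terms before you go on: the bond orders are of Wiberg's kind, in the IAO basis.

What should happen, judging from these structures alone? The forecaster reasoned, mistakenly, that the ring oxygen would give C1 extra electron density; that oxygen's π donation enriches C2 and C6 instead. It reasoned that C9 would be the electrophilic end of the alkene. The forecaster expected C1-C9 to be the stronger initial interaction and to change before C6-C4. It expected C6-C4 to lag because C4 bears two substituents and C6 stands next to the ring carbonyl. The forecaster judged that opening up the ring would cost energy (a mistake: the ring loses its cyclic conjugation but does not open) and that both partners would be electron-poor, and it set its barrier by that reasoning. It expected the transition state to lie near the middle of the path. It also expected a single stage with no intermediate on the way down.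

Now you can turn to the calculation. Barriers are counted from the complex of the two partners; unless something else is named they are given in electronic energy, in the gas phase, at B3LYP-D3(BJ)/def2-SVP. Keep your eye on C6-C4 and C1-C9: at 3% of the stretch of the path in which the bonds change the electronic energy at B3LYP-D3(BJ)/def2-SVP in the gas phase is 9.5 kcal/mol above the complex of the two partners, with C6-C4 at 2.79 Å (bond order 0.04), C1-C9 at 2.54 Å (0.08).

Where does the transition state lie? The transition state lies at 42% of the stretch of the path in which the bonds change. The blind forecast that the transition state would be central does not hold: the two forming bonds have made 39% of their change in bond order at the transition state, on average: by that measure (under 40% early, over 60% late) it is early; where it lies on the way, in per cent of the stretch, is another measure.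

How high is that saddle point? The calculation gives a 23.6 kcal/mol barrier in electronic energy above the complex of the two partners at ωB97M-V/def2-TZVP//B3LYP-D3(BJ)/def2-SVP in the gas phase. Next to it stands a 21.0 kcal/mol barrier in electronic energy above the complex of the two partners at B3LYP-D3(BJ)/def2-SVP in the gas phase. The blind forecast of 23.0 kcal/mol for the barrier in electronic energy above the complex of the two partners at B3LYP-D3(BJ)/def2-SVP in the gas phase was 2.0 kcal/mol too high, which counts as a hit.

Do the two forming bonds change together or one after the other? C1-C9 reaches half of its change at 42% of the stretch of the path in which the bonds change, and C6-C4 reaches half of its change at 58% of that stretch. At the transition state, C1-C9 is further along than C6-C4. On the sequence of the two bonds, the blind forecast that C1-C9 would change before C6-C4 along the path has the numbers leaning in its favour: they put C1-C9 ahead, though not by enough on every measure for a firm call.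

Look again at C6-C4 and C1-C9: at 51% of the stretch of the path in which the bonds change the electronic energy at B3LYP-D3(BJ)/def2-SVP in the gas phase is 19.0 kcal/mol above the complex of the two partners, with C6-C4 at 2.34 Å (bond order 0.38), C1-C9 at 1.89 Å (0.66). The point at 51% of that stretch is not the path's end: its energy stands 36.3 kcal/mol above the minimum at the product end of the path. The calculation puts the whole step at a -17.3 kcal/mol reaction energy in electronic energy between the minima at the two ends of the path at B3LYP-D3(BJ)/def2-SVP in the gas phase.

And the shape of the path? The blind forecast that the path would run in one stage holds: the path runs in one stage.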